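`CO/[C:3](=[N:5]\C)[N-:2][N+:1]#[C:4]C1OCCO1`

A methoxy group on C3, a methyl group on N5 and a dioxolane ring, joined through its acetal carbon, on C4: these are the groups at the reacting atoms of `CO/[C:3](=[N:5]\C)[N-:2][N+:1]#[C:4]C1OCCO1>>CO[c:3]1[n:5](C)[c:4](C2OCCO2)[n:1][n:2]1`. The step drawn here, read from left to right, is a ring closure of an N-imidoyl nitrile imine to a 4H-1,2,4-triazole.

What is the reactant? It is an open chain of five atoms, running C4, N1, N2, C3, N5. C4 is triply bonded to N1, which carries the positive formal charge. N1 is bonded to N2, which carries the negative formal charge. N2 is singly bonded to C3, and C3 is doubly bonded to N5. C4 and N5 are the two ends of the chain.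

Which bonds change? C4-N5 forms between the two ends. C4-N1 drops to a double bond, C3-N5 drops to a single bond, and N2-C3 rises to a double bond.

What is new in the product? The new bond closes a five-membered ring, and both formal charges are gone. N5 now bears its methyl group and two ring carbons.

Geometries from B3LYP-D3(BJ)/def2-SVP; on them electronic energies in the gas phase, barriers from the reactant at its lowest located minimum. The barrier of this step: 8.3 kcal/mol at B3LYP/def2-SVP; 7.5 kcal/mol at B3LYP-D3(BJ)/def2-SVP; the move, -0.8 kcal/mol. In its class 65 steps are computed alike, median move -1.5 kcal/mol; eight of ten moves range from -1.7 kcal/mol to -1.1 kcal/mol: this step lies over the upper end of that span. For a next step of this class computed alike, add the class's median to its barrier at B3LYP/def2-SVP and allow 0.4 kcal/mol either way for the barrier at B3LYP-D3(BJ)/def2-SVP: of the steps counted, eight of ten or more bear that out. Before anything is added, this step's two barriers stand 0.8 kcal/mol apart; with the median added the sum reads 6.8 kcal/mol and misses by 0.7 kcal/mol: outside the allowance. This step is one of the 65 steps counted.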